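Which ring of atoms carries the change? The step as drawn is `CO[B:2](OC)[CH2:1][C:7]#[CH:6].CC(=O)OC[CH:9]=[O:5]>>CO[B:2](OC)[O:5][C@H:9](COC(C)=O)[CH:6]=[C:7]=[CH2:1]`. At the saddle point the reacting atoms form a ring of six: B2, C1, C7, C6, C9 and O5.

What has to happen between the two sides? The bond C6-C9 forms, the bond B2-O5 forms, and C1-B2 breaks. Along the chain, C7-C1 rises to a double bond, C6-C7 drops from a triple to a double bond, and O5-C9 drops to a single bond. The step drawn here, read from left to right, is a propargylboration of an aldehyde, in which the far end of the triple bond takes the carbonyl carbon over a ring of six.

Before any number, a sceptic asks where the structures come from. The saddle point and the minima on both sides were optimised at B3LYP-D3(BJ)/def2-SVP. Every other level named below is a single point on those geometries. How high is the barrier at each level? What is the energy between the two sides? And how far does each level stand from the geometry's own?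

Energies are given in electronic energy at B3LYP-D3(BJ)/def2-SVP in the gas phase, unless something else is named, and a barrier is counted from the separated molecules. For the geometry's own level, the calculation finds a barrier in electronic energy above the separated molecules at B3LYP-D3(BJ)/def2-SVP in the gas phase that comes to 2.1 kcal/mol.

What remains once the dispersion term is taken away and the basis set is kept? That single point brings a barrier in electronic energy above the separated molecules at B3LYP/def2-SVP//B3LYP-D3(BJ)/def2-SVP in the gas phase that comes to 10.7 kcal/mol.

Now the basis set is exchanged with the dispersion term back in place, and two starting points need naming: the calculation has a barrier in electronic energy above the separated molecules at B3LYP-D3(BJ)/6-31G(d)//B3LYP-D3(BJ)/def2-SVP in the gas phase that comes to 1.6 kcal/mol, beside a barrier in electronic energy above the complex of the two partners at B3LYP-D3(BJ)/6-31G(d)//B3LYP-D3(BJ)/def2-SVP in the gas phase that comes to 11.3 kcal/mol. Keep basis-set superposition in mind: with a double-zeta basis, partners that sit close use each other's basis functions, so the complex and the saddle point both come out a few kcal/mol too low relative to the separated molecules.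

What of the two remaining levels? One single point yields a barrier in electronic energy above the separated molecules at M06-2X/6-311+G(d,p)//B3LYP-D3(BJ)/def2-SVP in the gas phase that comes to 6.7 kcal/mol. The other yields a barrier in electronic energy above the separated molecules at PBE0-D3(BJ)/def2-TZVP//B3LYP-D3(BJ)/def2-SVP in the gas phase that comes to 4.2 kcal/mol.

Now the two ends of the step. The geometry's own level carries a reaction energy in electronic energy between the separate, relaxed molecules of the two sides at B3LYP-D3(BJ)/def2-SVP in the gas phase that comes to -51.8 kcal/mol. Beside it stand a reaction energy in electronic energy between the separate, relaxed molecules of the two sides at B3LYP/def2-SVP//B3LYP-D3(BJ)/def2-SVP in the gas phase that comes to -46.2 kcal/mol and a reaction energy in electronic energy between the separate, relaxed molecules of the two sides at B3LYP-D3(BJ)/6-31G(d)//B3LYP-D3(BJ)/def2-SVP in the gas phase that comes to -51.9 kcal/mol. The remaining two levels offer a reaction energy in electronic energy between the separate, relaxed molecules of the two sides at M06-2X/6-311+G(d,p)//B3LYP-D3(BJ)/def2-SVP in the gas phase that comes to -48.0 kcal/mol and a reaction energy in electronic energy between the separate, relaxed molecules of the two sides at PBE0-D3(BJ)/def2-TZVP//B3LYP-D3(BJ)/def2-SVP in the gas phase that comes to -49.0 kcal/mol.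

That leaves the last question, the distance of each level from the geometry's own, taken in the same order. At B3LYP-D3(BJ)/def2-SVP, in electronic energy, the D3(BJ) dispersion term lowers the barrier, counted from the separated molecules, by 8.6 kcal/mol. For the exchanged basis set, set against B3LYP-D3(BJ)/def2-SVP, B3LYP-D3(BJ)/6-31G(d)//B3LYP-D3(BJ)/def2-SVP moves the barrier, counted from the separated molecules, by 0.5 kcal/mol, which counts as about the same, both in electronic energy in the gas phase. Then, set against B3LYP-D3(BJ)/def2-SVP, M06-2X/6-311+G(d,p)//B3LYP-D3(BJ)/def2-SVP raises the barrier, counted from the separated molecules, by 4.6 kcal/mol, both in electronic energy in the gas phase. And for the final level, set against B3LYP-D3(BJ)/def2-SVP, PBE0-D3(BJ)/def2-TZVP//B3LYP-D3(BJ)/def2-SVP raises the barrier, counted from the separated molecules, by 2.1 kcal/mol, both in electronic energy in the gas phase.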